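The alkyne `CCC[C:6]#[C:7]C` carries a propyl group on C6 and a methyl group on C7, and neither carbon bears a hydrogen. Its partner `[N-:4]=[N+:5]=[O:9]` is a chain of three atoms with no substituent at all: N4 at one end with the formal negative charge, N5 in the middle with the formal positive charge, and O9 at the other end. The step as drawn is `[N-:4]=[N+:5]=[O:9].CCC[C:6]#[C:7]C>>CCC[c:6]1[o:9][n:5][n:4][c:7]1C`. The step drawn here, read from left to right, is a 1,3-dipolar cycloaddition of nitrous oxide to an alkyne. Two bonds form, O9-C6 and N4-C7. C6-C7 is a triple bond in the alkyne and a ring bond in the product, and O9-N5 is drawn double in the reactant and is a ring bond in the product. The new five-membered ring holds O9, N5, N4, C7 and C6; C6 now bears O9 and the propyl group, and C7 bears N4 and the methyl group. Barriers from the separated molecules, in electronic energy, in the gas phase, on geometries optimised at B3LYP-D3(BJ)/def2-SVP. Between B3LYP-D3(BJ)/def2-SVP and B3LYP-D3(BJ)/def2-TZVP this step's barrier moves by +2.9 kcal/mol: from 23.6 kcal/mol to 26.5 kcal/mol. The 119 steps of its class computed alike show +3.2 kcal/mol in the median for that change, eight of ten between +2.9 kcal/mol and +3.5 kcal/mol: this step lies at the lower edge of that span. What carries over to a next step computed alike is the barrier at B3LYP-D3(BJ)/def2-SVP plus the class's median, with an allowance of 0.3 kcal/mol, as an estimate of the barrier at B3LYP-D3(BJ)/def2-TZVP: among the steps counted the allowance covered eight of ten or more. With nothing added this step's barriers at B3LYP-D3(BJ)/def2-SVP and at B3LYP-D3(BJ)/def2-TZVP lie 2.9 kcal/mol apart; the median puts the sum at 26.8 kcal/mol, a distance of 0.3 kcal/mol: within the allowance. The 119 steps counted include this step.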